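Which bonds have to be made and which have to be broken between the named atoms? You read them off the reaction as drawn: `CNC(=O)[C@H:1]([CH3:2])[O:8][C:9](SC)=[S:4]>>CNC(=O)[CH:1]=[CH2:2].CS[C:9](=[O:8])[SH:4]`.

The step drawn here, read from left to right, is a Chugaev elimination.

The bond to make is H2-S4, and the bonds to break are H2-C2 and C1-O8. Now look at what carries those atoms. What stands on the left? One molecule, `CNC(=O)[C@H:1]([CH3:2])[O:8][C:9](=[S:4])SC`. Its C1 is a stereocentre, and it bears four things: a hydrogen, C2, O8 and the carbonyl carbon of an amide group whose nitrogen bears one methyl group and one hydrogen. C2 is a methyl carbon, and H2 is one of its three hydrogens. O8 links C1 to C9. And C9? It is a thiocarbonyl carbon, with a double bond to S4, a single bond to O8 and a single bond to a second sulfur, which bears a methyl group.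

Where does H2 end up? On S4, at the far end of the chain that starts at C1. Count the atoms of that path: at the saddle point the reacting atoms C2, H2, S4, C9, O8 and C1 form a ring of six atoms.

What stands on the right? Two molecules. In `[CH2:2]=[CH:1]C(=O)NC`, C2-C1 rises to a double bond, which gives C2 a methylene end and leaves C1 with its hydrogen and the amide group. In `CS[C:9](=[O:8])[SH:4]`, O8-C9 rises to a double bond, C9-S4 drops to a single bond, and S4 now bears the former H2. The methylthio group on C9 and the amide group on C1 stand as drawn on both sides.

Both barriers count from the reactant at its lowest located minimum, at B3LYP-D3(BJ)/def2-SVP, with geometries and harmonic frequencies of that level, as an ideal gas at 298.15 K and 1 atm; in this class one molecule passes through the saddle point.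

From electronic to Gibbs free energy a barrier adds three changes: zero-point energy, thermal enthalpy, and entropy times minus the temperature.

36.6 kcal/mol in electronic energy, 32.6 kcal/mol in free energy: a correction of -4.0 kcal/mol.

In the 109 reactions counted for this class the median correction is -4.8 kcal/mol, four in five from -5.9 kcal/mol to -3.2 kcal/mol; here it lies inside that range.

Among these reactions a correction of -4.8 kcal/mol brought the electronic barrier to the one in free energy, within a margin of 1.6 kcal/mol, in at least four cases in five.

Here: 31.8 kcal/mol with the median correction, 32.6 kcal/mol by the calculation: 0.8 kcal/mol apart, inside the margin. With the geometries unchanged, a better level, ωB97M-V/def2-TZVP, gives this step an electronic barrier of 43.9 kcal/mol.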